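`CC12C[O:8][CH:4](C1)[CH2:2]2`

Two bonds have to break and one has to form. C4-H4 breaks, C4-C2 breaks, and C2-H4 forms. In the reactant `CC12C[O:8][CH:4](C1)[CH2:2]2` the carbon C4 carries the hydrogen H4, is joined to the ring oxygen O8, and is tied to the methylene carbon C2. C2 in turn is attached to the quaternary carbon that bears the methyl group. C4 and that quaternary carbon are the bridgeheads of a bicyclic ether. The whole change reads `CC12C[O:8][CH:4](C1)[CH2:2]2>>CC1([CH3:2])C[O+:8]=[C-:4]C1`. Once the link between C4 and C2 is cut, one ring remains, and C2 takes up H4 to become a second methyl group on the quaternary carbon. In the product `CC1([CH3:2])C[O+:8]=[C-:4]C1` the carbon C4 has two neighbours, O8 and a ring methylene carbon, and it is drawn with a formal negative charge beside a formal positive charge on O8. In the drawing, C4-O8 rises to a double bond. The hydrogen travels between two carbons that are directly bonded at the start. At the saddle point the reacting atoms C2, C4 and H4 form a ring of three atoms.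

The stationary points of this step were optimised at B3LYP-D3(BJ)/def2-SVP in the gas phase. How high is the climb to this saddle point, and where does the product lie against the bicyclic ether? How does each answer move when the energies are taken again at the other levels? As a convention for what comes next, energies are given in electronic energy at B3LYP-D3(BJ)/def2-SVP in the gas phase, unless something else is named, and a barrier is counted from the minimum at the reactant end of the path. For the geometry's own level the calculation gives a barrier in electronic energy above the minimum at the reactant end of the path at B3LYP-D3(BJ)/def2-SVP in the gas phase that comes to 67.5 kcal/mol. The product end of the path comes with a reaction energy of 24.1 kcal/mol in electronic energy between the minima at the two ends of the path at B3LYP-D3(BJ)/def2-SVP in the gas phase.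

The next level in line bears the same name apart from the D3(BJ) term. Here the calculation gives a barrier in electronic energy above the minimum at the reactant end of the path at B3LYP/def2-SVP//B3LYP-D3(BJ)/def2-SVP in the gas phase that comes to 67.9 kcal/mol. As for the shift, set against B3LYP-D3(BJ)/def2-SVP, B3LYP/def2-SVP//B3LYP-D3(BJ)/def2-SVP moves the barrier, counted from the minimum at the reactant end of the path, by 0.4 kcal/mol, which counts as about the same, both in electronic energy in the gas phase. For the two ends of the path this level yields a reaction energy of 24.4 kcal/mol in electronic energy between the minima at the two ends of the path at B3LYP/def2-SVP//B3LYP-D3(BJ)/def2-SVP in the gas phase.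

The remaining level differs from the geometry's own in both parts of its name. For the climb the calculation gives a barrier in electronic energy above the minimum at the reactant end of the path at M06-2X/def2-TZVP//B3LYP-D3(BJ)/def2-SVP in the gas phase that comes to 71.6 kcal/mol. The two ends of the path are separated by a reaction energy of 25.4 kcal/mol in electronic energy between the minima at the two ends of the path at M06-2X/def2-TZVP//B3LYP-D3(BJ)/def2-SVP in the gas phase. As for the barrier's shift, set against B3LYP-D3(BJ)/def2-SVP, M06-2X/def2-TZVP//B3LYP-D3(BJ)/def2-SVP raises the barrier, counted from the minimum at the reactant end of the path, by 4.1 kcal/mol, both in electronic energy in the gas phase.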